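`CC(C)C[C:5]1=[CH:9]CCC[C@@H:7]1[N:4]=[N+:1]=[N-:8]`

The bonds to account for are N8-C9, which has to be made, and N4-C7, which has to be broken, in `CC(C)C[C:5]1=[CH:9]CCC[C@@H:7]1[N:4]=[N+:1]=[N-:8]>>CC(C)C[C:5]1=[CH:7]CCC[C@H:9]1[N:8]=[N+:1]=[N-:4]`. What else does the drawing demand? The six-membered carbon ring holds C7, C5 and C9 in a row, and C5 carries the isobutyl group. On the left, C7 bears the azide through N4, with N1 in the middle and N8 at the free end. On the right, N8 is bound to C9 and N4 is the free end. C7-C5 rises to a double bond, and C5-C9 drops to a single bond. As drawn, from left to right, this step is a [3,3]-sigmatropic shift of an allylic azide (Winstein rearrangement). The two sides of this step are mirror images of one molecule, which a drawing without stereo marks does not show: the step is degenerate.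

A drawing carries no energy, so what has to be known next? The saddle point and the minima on both sides were optimised at B3LYP-D3(BJ)/def2-SVP, and every other level here is a single point on those geometries. Two questions stay open. How high is the saddle point at the geometry's own level? And what number does each other level put on it? What follows is electronic energy at B3LYP-D3(BJ)/def2-SVP in the gas phase wherever nothing else is named, with each barrier counted from the reactant at its lowest located minimum.

The answer to the opening question is a barrier of 23.7 kcal/mol in electronic energy above the reactant at its lowest located minimum at B3LYP-D3(BJ)/def2-SVP in the gas phase. A sceptic asks next what a single figure is worth on its own. One single point returns a barrier of 23.0 kcal/mol in electronic energy above the reactant at its lowest located minimum at B3LYP/6-31G(d)//B3LYP-D3(BJ)/def2-SVP in the gas phase. A second brings a barrier of 21.2 kcal/mol in electronic energy above the reactant at its lowest located minimum at B3LYP-D3(BJ)/def2-TZVP//B3LYP-D3(BJ)/def2-SVP in the gas phase. What do other names bring? The calculation arrives at a barrier of 24.9 kcal/mol in electronic energy above the reactant at its lowest located minimum at PBE0-D3(BJ)/def2-TZVP//B3LYP-D3(BJ)/def2-SVP in the gas phase. Another single point yields a barrier of 26.7 kcal/mol in electronic energy above the reactant at its lowest located minimum at ωB97M-V/def2-TZVP//B3LYP-D3(BJ)/def2-SVP in the gas phase. The remaining one comes out as a barrier of 30.6 kcal/mol in electronic energy above the reactant at its lowest located minimum at ωB97X-D/def2-SVP//B3LYP-D3(BJ)/def2-SVP in the gas phase.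

What separates the two ends of the step? The geometry's own level has a -0.2 kcal/mol reaction energy in electronic energy between the separate, relaxed molecules of the two sides at B3LYP-D3(BJ)/def2-SVP in the gas phase. Next stands a -0.2 kcal/mol reaction energy in electronic energy between the separate, relaxed molecules of the two sides at B3LYP/6-31G(d)//B3LYP-D3(BJ)/def2-SVP in the gas phase. Then comes a -0.3 kcal/mol reaction energy in electronic energy between the separate, relaxed molecules of the two sides at B3LYP-D3(BJ)/def2-TZVP//B3LYP-D3(BJ)/def2-SVP in the gas phase. The list goes on with a -0.1 kcal/mol reaction energy in electronic energy between the separate, relaxed molecules of the two sides at PBE0-D3(BJ)/def2-TZVP//B3LYP-D3(BJ)/def2-SVP in the gas phase. After that stands a 0.2 kcal/mol reaction energy in electronic energy between the separate, relaxed molecules of the two sides at ωB97M-V/def2-TZVP//B3LYP-D3(BJ)/def2-SVP in the gas phase. The final entry is a 0.1 kcal/mol reaction energy in electronic energy between the separate, relaxed molecules of the two sides at ωB97X-D/def2-SVP//B3LYP-D3(BJ)/def2-SVP in the gas phase.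

One question is left for the barriers: how far does each one stand from the geometry's own figure, and in which direction? Taking the same order, going from B3LYP-D3(BJ)/def2-SVP to B3LYP/6-31G(d)//B3LYP-D3(BJ)/def2-SVP, in electronic energy in the gas phase, moves the barrier, counted from the reactant at its lowest located minimum, by 0.7 kcal/mol, which counts as about the same. Next, going from B3LYP-D3(BJ)/def2-SVP to B3LYP-D3(BJ)/def2-TZVP//B3LYP-D3(BJ)/def2-SVP, in electronic energy in the gas phase, lowers the barrier, counted from the reactant at its lowest located minimum, by 2.5 kcal/mol. Under the following name, going from B3LYP-D3(BJ)/def2-SVP to PBE0-D3(BJ)/def2-TZVP//B3LYP-D3(BJ)/def2-SVP, in electronic energy in the gas phase, raises the barrier, counted from the reactant at its lowest located minimum, by 1.2 kcal/mol. Then, going from B3LYP-D3(BJ)/def2-SVP to ωB97M-V/def2-TZVP//B3LYP-D3(BJ)/def2-SVP, in electronic energy in the gas phase, raises the barrier, counted from the reactant at its lowest located minimum, by 3.0 kcal/mol. Finally, going from B3LYP-D3(BJ)/def2-SVP to ωB97X-D/def2-SVP//B3LYP-D3(BJ)/def2-SVP, in electronic energy in the gas phase, raises the barrier, counted from the reactant at its lowest located minimum, by 6.9 kcal/mol.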